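`FC(F)(F)Oc1ccccc1[C:5]1=[CH:9][C:8](=[O:3])[C:2](=[O:4])[O:10]1`

Groups first. C5 carries a benzene ring, and the ring position next to the attachment point carries a trifluoromethoxy group; C9, beside C5, carries a single hydrogen; C8 and C2, two adjacent carbonyl carbons, carry O3 and O4. The reaction as drawn: `FC(F)(F)Oc1ccccc1[C:5]1=[CH:9][C:8](=[O:3])[C:2](=[O:4])[O:10]1>>FC(F)(F)Oc1ccccc1[C:5]([CH:9]=[C:8]=[O:3])=[O:10].[C-:2]#[O+:4]`. The step drawn here, read from left to right, is a loss of carbon monoxide from a furan-2,3-dione to an alpha-oxoketene.

The reactant `[O:3]=[C:8]1[CH:9]=[C:5](c2ccccc2OC(F)(F)F)[O:10][C:2]1=[O:4]` is built on one ring of five atoms: C5, C9, C8, C2 and O10. O10 is the sole ring oxygen, and it links C5 to C2. As drawn, C5 and C9 share the ring's one carbon-carbon double bond, C8 and C2 are joined by a single bond, and each of these two carbons has its own double bond to an oxygen outside the ring. C5 bears no hydrogen, and C9 is the one ring atom that does. No atom of the benzene ring or of the trifluoromethoxy group is among the labelled ones.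

Two bonds break: O10-C2 and C2-C8. Both are bonds to C2, so C2 leaves the ring with O4 as carbon monoxide, `[C-:2]#[O+:4]`, and C2-O4 rises to a triple bond. What remains is the open chain `[O:3]=[C:8]=[CH:9][C:5](=[O:10])c1ccccc1OC(F)(F)F`. O10-C5 rises to a double bond, and C5 is now a ketone carbon bearing O10, the benzene ring and C9. C9-C5 drops to a single bond. C8-C9 rises to a double bond, and C8, bearing O3, is now the central carbon of the ketene unit, with C9 keeping its hydrogen.

Counted from the reactant at its lowest located minimum: electronic energies, gas phase, geometries from B3LYP-D3(BJ)/def2-SVP throughout. -0.9 kcal/mol: by so much this step's barrier moves from B3LYP-D3(BJ)/def2-SVP, 28.8 kcal/mol, to ωB97M-V/def2-TZVP, 27.9 kcal/mol. Of its class 219 steps are computed alike: for them that move has a median of -0.5 kcal/mol, and eight of ten lie between -2.4 kcal/mol and +0.3 kcal/mol: this step lies inside that span. The class's median move, -0.5 kcal/mol, is small: what counts on a next step of this class computed alike is the allowance: the barrier at B3LYP-D3(BJ)/def2-SVP with the median added came within 1.9 kcal/mol of the barrier at ωB97M-V/def2-TZVP in eight of ten or more of these steps. Tried on this step: 28.3 kcal/mol expected, 27.9 kcal/mol found at ωB97M-V/def2-TZVP: off by 0.4 kcal/mol, inside the allowance.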